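The bonds we have to make and break are all on the board in `C/[C:1](C(=O)C(F)(F)F)=[S+:4]\[O-:3].FC[C:7]#[CH:9]>>C[C@:1]1(C(=O)C(F)(F)F)[S:4][O:3][CH:9]=[C:7]1CF`. C1-C7 forms and O3-C9 forms, so a ring of five atoms closes through C1, S4, O3, C9 and C7. C1-S4 drops to a single bond. C7-C9 is a triple bond in the left-hand drawing and a double bond in the right-hand one. S4 and O3 stay joined in the ring, and no atom leaves either partner. C1 keeps its methyl group and its trifluoroacetyl group, C7 keeps the fluoromethyl group, and C9 keeps its hydrogen.

As drawn, from left to right, this step is a 1,3-dipolar cycloaddition of a sulfine (a thiocarbonyl oxide) to an alkyne. This sulfine has two forms, and this step starts from the one with the larger group on carbon across from the oxygen; its barrier and reaction energy count from that form alone.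

The saddle point between these two ends has the reacting atoms in a ring of five atoms. It is s-cis: the oxygen of the non-reacting carbonyl group on C1 stands on the same side of its bond to C1 as the double bond C1-S4.

Now we ask how high that saddle point stands. From which starting point do we count it? And how far does the number move when we keep the geometries and change the level?

We settle the convention now: unless something else is named, barriers are counted from the separated molecules and given in electronic energy, in the gas phase, at ωB97M-V/def2-TZVP//B3LYP-D3(BJ)/def2-SVP. On that count, the climb to the saddle point is a barrier that comes to 24.5 kcal/mol in electronic energy above the separated molecules at ωB97M-V/def2-TZVP//B3LYP-D3(BJ)/def2-SVP in the gas phase.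

The two partners also have a complex at the reactant end of the path, a minimum of its own. With that minimum as our zero, we write a barrier that comes to 28.7 kcal/mol in electronic energy above the complex of the two partners at ωB97M-V/def2-TZVP//B3LYP-D3(BJ)/def2-SVP in the gas phase. Both numbers belong to one saddle point.

How far apart do the two zeros lie at the level of the geometries? Counted from the complex of the two partners the barrier in electronic energy at B3LYP-D3(BJ)/def2-SVP in the gas phase is 7.0 kcal/mol higher than counted from the separated molecules. Keep basis-set superposition in mind: with a double-zeta basis, partners that sit close use each other's basis functions, so the complex and the saddle point both come out a few kcal/mol too low relative to the separated molecules.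

Now we hold the structures still and change only the level. Set side by side, the barrier in electronic energy above the separated molecules in the gas phase, always with the saddle point and the minima on both sides as optimised at B3LYP-D3(BJ)/def2-SVP, comes to 14.0 kcal/mol at B3LYP-D3(BJ)/def2-SVP, 22.3 kcal/mol at B3LYP/6-31G(d), 16.9 kcal/mol at M06-2X/6-31G(d) and 24.5 kcal/mol at ωB97M-V/def2-TZVP.

We can write each shift against the level of the geometries on the board. From B3LYP-D3(BJ)/def2-SVP to B3LYP/6-31G(d)//B3LYP-D3(BJ)/def2-SVP the barrier, counted from the separated molecules, rises by 8.3 kcal/mol; both barriers are in electronic energy in the gas phase. On the next line, from B3LYP-D3(BJ)/def2-SVP to M06-2X/6-31G(d)//B3LYP-D3(BJ)/def2-SVP the barrier, counted from the separated molecules, rises by 2.9 kcal/mol; both barriers are in electronic energy in the gas phase.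

Where does the step lead? The step ends at a reaction energy that comes to -42.8 kcal/mol in electronic energy between the minima at the two ends of the path at ωB97M-V/def2-TZVP//B3LYP-D3(BJ)/def2-SVP in the gas phase. The calculation also has a reaction energy that comes to -49.8 kcal/mol in electronic energy between the minima at the two ends of the path at B3LYP-D3(BJ)/def2-SVP in the gas phase.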